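`Cl[C:8]#[N+:9][N-:5]c1ccccc1.FC(F)(F)C[C:7]#[CH:6]>>FC(F)(F)C[c:7]1[c:8](Cl)[n:9][n:5](-c2ccccc2)[cH:6]1`

`Cl[C:8]#[N+:9][N-:5]c1ccccc1.FC(F)(F)OC[C:7]#[CH:6]>>FC(F)(F)OC[c:7]1[c:8](Cl)[n:9][n:5](-c2ccccc2)[cH:6]1`

Taken from left to right as drawn, each of the two reactions is a 1,3-dipolar cycloaddition of a nitrile imine to an alkyne.

The single change between the two structures is the group on the methylene carbon of the alkyne: the trifluoromethyl member carries a trifluoromethyl group there, and the trifluoromethoxy member carries a trifluoromethoxy group, bonded to that methylene carbon through its oxygen atom. On the left-hand side of each reaction stand two molecules. One is a nitrile imine with a chlorine atom on C8, a triple bond between C8 and N9, and a phenyl ring on N5; N9 bears a positive formal charge and N5 a negative one. The other is a terminal alkyne, in which C6 bears a hydrogen atom and C7 bears the methylene carbon. On the right-hand side of each reaction stands one molecule, with a five-membered ring and no formal charges. The ring runs through C7, C8, N9, N5 and C6. Two bonds form in both reactions, C8-C7 and N5-C6, and as drawn no pair of bonded atoms comes apart. The triple bonds between C8 and N9 and between C7 and C6 are gone, and each of these atom pairs is joined by a ring bond. The changed group sits neither on one of these atoms nor next to one: on both sides of each reaction, the methylene carbon stands between the group and C7.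

Either member's reaction energy is a difference between the separate, relaxed molecules of the two sides: right-hand side less left-hand side; which member has the lower, that is the more negative, reaction energy is said only for differences above 1.0 kcal/mol; structures are not part of the comparison: reactants and products are the gas-phase ones in both media; what is compared throughout is the electronic reaction energy at B3LYP-D3(BJ)/def2-SVP.

The trifluoromethyl member has a reaction energy of -115.8 kcal/mol in the gas phase, the trifluoromethoxy member one of -116.4 kcal/mol; with a difference of 0.6 kcal/mol no lower member is named.

In a conductor-like polarizable continuum model of acetonitrile the reaction energy of the trifluoromethyl member is -114.4 kcal/mol and that of the trifluoromethoxy member -115.7 kcal/mol; the trifluoromethoxy member's reaction energy is the lower of the two, by 1.3 kcal/mol.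

The difference, the trifluoromethoxy member's reaction energy less the trifluoromethyl member's, is what a formal exchange would cost or give: the trifluoromethoxy member's reaction forwards together with the trifluoromethyl member's backwards.

On going from the gas phase to the conductor-like model of acetonitrile the reaction energy of the trifluoromethyl member shifts by +1.4 kcal/mol, the one of the trifluoromethoxy member by +0.7 kcal/mol; the difference was -0.6 kcal/mol and becomes -1.3 kcal/mol: a change of 0.7 kcal/mol.

In this class, where 114 pairs of 136 reactions are counted, a pair's difference changes by a median of 0.6 kcal/mol, against 1.3 kcal/mol for a reaction energy alone, both as sizes; in eight pairs out of ten the change is 1.2 kcal/mol or less; of 87 pairs with a lower member in the gas phase, that member is still the lower in the conductor-like model of acetonitrile in 80, the other one in none, and the call is too close in 7; the pairs counted for the class include this pair.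

If a pair is a new one of this class, no correction is applied: the difference in the gas phase is taken over in the conductor-like model of acetonitrile, and eight times out of ten that misses by 1.2 kcal/mol or less; the ranking is kept in 80 of 87 ranked pairs; a difference changes by 0.6 kcal/mol in the median, a reaction energy on its own shifts by 1.3 kcal/mol: at least twice as much; whether the continuum model is right in itself, these counts do not say.

Carried over unchanged, this pair's difference would be off by 0.7 kcal/mol, within the 1.2 kcal/mol allowed; in the gas phase no lower member can be named, while in the conductor-like model of acetonitrile the trifluoromethoxy member lies lower.

How often such an estimate holds was counted on some computed cases of the class; for further cases it may hold less often.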